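Student: Which bonds have to be made and broken in `C/[C-:6]=C(\N)[N+:8](C)(N)[CH3:5]>>C[C:6](=C(N)[N:8](C)N)[CH3:5]`, and how high is the barrier of this step?

Tutor: The bond to make is C5-C6, and the bond to break is C5-N8. What changes in this step is this: a carbon-carbon bond forms and a carbon-nitrogen bond breaks; the class of this step holds steps that start from one molecule, taken from a public data set and computed anew, that share one pattern of such changes with it. The sorting looks at the changing bonds and at which of them share an atom, at nothing beyond in the molecule; the members hold up to 10 non-hydrogen atoms.

Take the reactant, `C/[C-:6]=C(\N)[N+:8](C)(N)[CH3:5]`, atom by atom. It is a single open-chain molecule with two formal charges, one minus and one plus, and these balance, so the molecule as a whole is neutral. C6 holds the minus charge. It bears a methyl group and a double bond to an unlabelled carbon, and that carbon stands between C6 and N8, the one atom that links them. This middle carbon also carries an amino group. N8 holds the plus charge and has four substituents: the middle carbon, an amino group, an unlabelled methyl group and the methyl group whose carbon is C5. C5 has three hydrogens, and C5-N8 is its only bond to another heavy atom. C6 and C5 share no bond in the reactant.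

In the product, `C[C:6]([CH3:5])=C(N)[N:8](C)N`, C5-C6 is the new bond. C6 now bears two methyl groups, N8 now bears one methyl group, and C6 and N8 are both neutral.

In this class one molecule passes through the saddle point; level, geometries and harmonic frequencies: B3LYP-D3(BJ)/def2-SVP; an ideal gas, 298.15 K, 1 atm; barriers count from the minimum at the reactant end of the path. To the electronic barrier are added the changes in zero-point energy and thermal enthalpy and the entropy term, which is minus the temperature times the change in entropy. This step has an electronic barrier of 40.7 kcal/mol; in free energy it stands at 38.2 kcal/mol: a correction of -2.5 kcal/mol. -0.6 kcal/mol is the entropy term by itself: translation and nearly all rotation of the single molecule carry through to the saddle point unchanged. Counted over 135 of the class's steps, the correction has a median of -1.6 kcal/mol; the middle four fifths reach from -3.1 kcal/mol to -0.2 kcal/mol; the step told here lies inside that range. With only the electronic barrier of a further step in hand: take off 1.6 kcal/mol, keep 1.5 kcal/mol as margin; at least four of five counted steps lay inside. The rule's answer for this step is 39.1 kcal/mol, the calculated barrier 38.2 kcal/mol; they part by 0.9 kcal/mol: inside the margin.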